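`C[c:5]1nc[cH:3][n:7][n:9]1.COC(C)(C)[C:8]#[CH:6]`

Two bonds have to form, C5-C6 and C3-C8, and two have to break, C5-N9 and N7-C3, in the step drawn as `C[c:5]1nc[cH:3][n:7][n:9]1.COC(C)(C)[C:8]#[CH:6]>>COC(C)(C)[c:8]1[cH:3]cn[c:5](C)[cH:6]1.[N:7]#[N:9]`. Partner A is `C[c:5]1nc[cH:3][n:7][n:9]1`, which bears C3, C5, N7 and N9, and partner B is `[CH:6]#[C:8]C(C)(C)OC`, which bears C6 and C8. Before anything else, what does each reacting atom carry? Partner A is a six-membered ring with three nitrogen atoms. In it C5 carries a methyl group and C3 a hydrogen, while N7 and N9 are joined to each other. In partner B, C6 is the alkyne end with its hydrogen, and C8 carries a carbon that holds a methoxy group and two methyl groups. Once C5-N9 and N7-C3 are gone, N7 and N9 leave as dinitrogen. The other product is a six-membered ring with a single nitrogen atom. As drawn, from left to right, this step is a Diels-Alder reaction of a triazine or pyridazine with an alkyne in which dinitrogen leaves in the same kinetic step. From the saddle point the path followed at this level leads down to the aromatic ring and dinitrogen and passes the bicyclic adduct's geometry without stopping at a minimum.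

C5 and C3 bear different groups, and so do C6 and C8. Does this unequal substitution let one new bond run ahead of the other? Has the breaking of C5-N9 and N7-C3 begun by the saddle point? And what does it cost to get there?

Lengths come first. The new bonds finish with a C5-C6 distance of 1.40 Å at the product end of the path and a C3-C8 distance of 1.40 Å. How long are they at the saddle point? C5-C6 at the transition state, 2.16 Å, and C3-C8, 2.18 Å, are about the same. Now the two ring bonds that break. Partner A has a C5-N9 distance of 1.34 Å at the reactant end of the path and an N7-C3 distance of 1.33 Å. At the saddle point, C5-N9 at the transition state, 1.39 Å, and N7-C3, 1.38 Å, are about the same.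

For the next questions bond orders are needed: by bond order is meant the Wiberg bond order in the IAO basis, by charge the IAO charge, at B3LYP-D3(BJ)/def2-SVP. Do the new bonds keep pace? Along the path C5-C6 and C3-C8 change together, and at the transition state, C5-C6 and C3-C8 are about equally far along. In numbers, C5-C6 has made 25% of its change in bond order at the transition state, and C3-C8 has made 24% of its change in bond order. And the two ring bonds that break? C5-N9 has made 17% of its change in bond order, and N7-C3 has made 16% of its change in bond order. Does breaking wait for making? Along the path C5-N9 lags behind C5-C6, and along the path N7-C3 lags behind C5-C6. For the other new bond, along the path C5-N9 lags behind C3-C8, and along the path N7-C3 lags behind C3-C8. The link between the departing nitrogen atoms and the alkyne link deserve a check as well. The saddle point has an N9-N7 bond order of 1.62 at the transition state and a C6-C8 bond order of 2.46.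

Where does that put the saddle point as a whole? On average the four forming and breaking bonds stand at 20% of their change in bond order, and the transition state is early. The path runs in two stages through a single transition state, with no minimum between them. Which partner gives electrons on the way there? Partner B has given up 0.05 e of charge at the transition state, and partner A has taken up 0.05 e of charge at the transition state.

Only now comes the cost. What follows is enthalpy at ωB97M-V/def2-TZVP on geometries from B3LYP-D3(BJ)/def2-SVP in the gas phase, with each barrier counted from the complex of the two partners, wherever nothing else is named. In the calculation the climb to the saddle point comes out as a barrier of 25.2 kcal/mol at ωB97M-V/def2-TZVP//B3LYP-D3(BJ)/def2-SVP in the gas phase, in enthalpy, above the complex of the two partners. Where does the step end? The calculation puts it at a -96.6 kcal/mol reaction energy at ωB97M-V/def2-TZVP//B3LYP-D3(BJ)/def2-SVP in the gas phase, in enthalpy, between the minima at the two ends of the path.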